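For the step `[H]/[N:5]=[C:2](\C)[CH:8]=[C:4]=C.[CH4:7]>>C=[C:4](/[CH:8]=[C:2](/C)[NH2:5])[CH3:7]`, how high is the barrier, and what does the transition state look like?

The forecaster could see the structures, the bonds that change, the level of theory and the medium, and it saw no number of the calculation: no energy, no length, no bond order. Partner A is `[CH4:7]`, which bears H7 and C7, and partner B is `[H]/[N:5]=[C:2](\C)[CH:8]=[C:4]=C`, which bears C2, C4, N5 and C8. In the drawing, H7 leaves C7 and goes to N5, and C7 joins C4, the central carbon of the allene unit. The C7-H7 bond breaks, and the C7-C4 and N5-H7 bonds form. Along the chain of partner B, C2-N5 drops to a single bond, C2-C8 rises to a double bond and C4-C8 drops to a single bond. The six atoms H7, C7, C4, C8, C2 and N5 make up the ring of the transition state. The product has an amino group on C2 and a new methyl group, built from C7, on C4.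

The forecaster reasoned that the whole difficulty lay with partner A. It argued that the C7-H7 bond was strong and unpolarized. It judged that no neighbouring group stood by to ease partial radical or ionic character at C7. The new C7-C4 bond would have to form while the hydrogen was still in flight. So the forecaster expected a barrier far above those of ordinary ene reactions. At the transition state the hydrogen should sit in flight between C7 and N5, and the C7-C4 bond should still be forming. Breaking and making should each be about midway, so the forecaster expected a central transition state.

In the calculation, the path runs in one stage. Of the two pairings of filled and empty orbitals, the gap from the HOMO of partner A to the LUMO of partner B at B3LYP-D3(BJ)/def2-SVP, 9.6 eV, is larger than the gap from the HOMO of partner B to the LUMO of partner A at B3LYP-D3(BJ)/def2-SVP, 8.8 eV. For the energies, what follows is electronic energy at M06-2X/def2-TZVP on geometries from B3LYP-D3(BJ)/def2-SVP in the gas phase wherever nothing else is named, with each barrier counted from the complex of the two partners. The step as a whole comes with a -31.8 kcal/mol reaction energy in electronic energy between the minima at the two ends of the path at M06-2X/def2-TZVP//B3LYP-D3(BJ)/def2-SVP in the gas phase. Reaching the transition state costs each partner distortion. The electronic distortion energy of partner B at B3LYP-D3(BJ)/def2-SVP in the gas phase, 23.2 kcal/mol, is smaller than that of partner A, 33.1 kcal/mol. Against this stands an electronic interaction energy of -12.8 kcal/mol between the two distorted partners at the transition state at B3LYP-D3(BJ)/def2-SVP in the gas phase. The 33.1 kcal/mol of electronic energy to distort partner A, the 23.2 kcal/mol of electronic energy to distort partner B and the electronic interaction energy of -12.8 kcal/mol between them add up to the barrier of 43.5 kcal/mol in electronic energy above the separated molecules at B3LYP-D3(BJ)/def2-SVP in the gas phase. The barrier that the question asks for is a barrier of 47.9 kcal/mol in electronic energy above the complex of the two partners at M06-2X/def2-TZVP//B3LYP-D3(BJ)/def2-SVP in the gas phase. The blind forecast of 53.0 kcal/mol for the barrier in electronic energy above the complex of the two partners at M06-2X/def2-TZVP//B3LYP-D3(BJ)/def2-SVP in the gas phase came out 5.1 kcal/mol too high.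

Now the geometry, bond by bond. For the new carbon-carbon bond the path ends with C7-C4 measuring 1.51 Å at the product end of the path, and the transition state has C7-C4 measuring 2.31 Å at the transition state. The forecast of 2.15 Å for C7-C4 came out 0.16 Å too short. For the bond to nitrogen the path ends with N5-H7 measuring 1.01 Å at the product end of the path, and the transition state has N5-H7 measuring 1.28 Å at the transition state. The forecast of 1.35 Å for N5-H7 came out 0.07 Å too long, which counts as a hit. The bond that gives up the hydrogen starts with C7-H7 measuring 1.10 Å at the reactant end of the path, and the transition state has C7-H7 measuring 1.41 Å at the transition state.

For the electronic side of the same structure, the charges are IAO charges and the bond orders are of Wiberg's kind, in the IAO basis, at B3LYP-D3(BJ)/def2-SVP. The three bonds that form or break show a C7-C4 bond order of 0.33 at the transition state, an N5-H7 bond order of 0.48 and a C7-H7 bond order of 0.42. The chain of partner B shows a C2-N5 bond order of 1.51, a C2-C8 bond order of 1.30 and a C4-C8 bond order of 1.50. As for progress, C7-C4 stands at 32% of its change in bond order. On the hydrogen side, N5-H7 stands at 52% of its change in bond order, and C7-H7 stands at 57% of its change in bond order. At the transition state, C7-C4 is less advanced than N5-H7, and at the transition state, C7-H7 is further along than C7-C4. Along the path C7-H7 and N5-H7 change together. The step has a synchronicity of 0.84 at the transition state. On average the three forming and breaking bonds stand at 47% of their change in bond order at the transition state. The blind forecast that the transition state would be central holds: the transition state is central.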